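`C[CH:9]=[N+:2]=[N-:4].C/[CH:7]=[CH:5]/C=O`

Notes to self on the diazo plus enal case. On seeing the two structures, the forecaster thought of a dipole meeting an alkene, with a five-membered ring expected to close in one go. The forecaster reasoned that C9 would be the nucleophilic end of the diazo compound and that C7 would be the electrophilic carbon of the enal. It reasoned that the pairing of these two atoms should carry the main frontier interaction, and that N4 would close onto C5 with its distance expected to stay the longer of the two at the saddle point. The forecaster thought the methyl group on C9 should help the attack by pushing up the filled orbital of the dipole. It also expected the two methyl groups on C9 and C7 to meet across the new carbon-carbon bond, which should add something to the barrier and stretch that distance somewhat. The forecaster assumed the aldehyde would stay conjugated with the alkene, so that its effect on C7 should be present in full. The forecaster argued that the energy released on ring closure should keep the saddle point on the reactant side.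

Now what can be read off the drawings. The reaction is `C[CH:9]=[N+:2]=[N-:4].C/[CH:7]=[CH:5]/C=O>>C[C@H:9]1[N:2]=[N:4][C@H:5](C=O)[C@H:7]1C`. For naming, partner A is `C[CH:9]=[N+:2]=[N-:4]`, which bears N2, N4 and C9, and partner B is `C/[CH:7]=[CH:5]/C=O`, which bears C5 and C7. C9-C7 forms and N4-C5 forms, and that closes the ring in the product `C[C@H]1[C@@H](C)N=N[C@@H]1C=O`. At the saddle point the reacting atoms make a ring of five atoms, and the enal is s-cis.

Geometry comes next in my notes. For the carbon-carbon contact the optimised saddle point has C9-C7 at 2.15 Å at the transition state. The forecast of 2.20 Å for C9-C7 is 0.05 Å longer than the calculated value and counts as a hit. The nitrogen end of the same structure shows N4-C5 at 2.51 Å. On this second distance, the forecast of 2.70 Å for N4-C5 is 0.19 Å longer than the calculated value. For reference, the finished ring has C9-C7 at 1.55 Å at the product end of the path and N4-C5 at 1.51 Å. The saddle point carries a single imaginary frequency of 389i cm-1, and of the stretching of the two forming bonds in the imaginary mode, C9-C7 makes up 74%.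

A definition to keep straight: by bond order is meant the Wiberg bond order in the IAO basis, by charge the IAO charge, at B3LYP-D3(BJ)/def2-SVP. With that fixed, the bond order of N4-C5 at the transition state, 0.19, is smaller than that of C9-C7, 0.40. Charge moves between the fragments as well: partner A has given up 0.20 e of charge at the transition state. On the orbital side, the gap from the HOMO of partner B to the LUMO of partner A at B3LYP-D3(BJ)/def2-SVP, 5.7 eV, is larger than the gap from the HOMO of partner A to the LUMO of partner B at B3LYP-D3(BJ)/def2-SVP, 3.9 eV.

How far along is the whole thing? In the calculation C9-C7 has covered 40% of the way to its product bond order at the transition state, and N4-C5 has covered 20% of the way to its product bond order. Averaged, the two forming bonds have made 30% of their change in bond order on average. As to where the saddle point sits, the blind forecast that the transition state would be early holds: this is an early transition state.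

Energies, with the convention written down once: what follows is electronic energy at ωB97M-V/def2-TZVP on geometries from B3LYP-D3(BJ)/def2-SVP in the gas phase wherever nothing else is named, with each barrier counted from the separated molecules. The ring closure itself has a reaction energy in electronic energy between the separate, relaxed molecules of the two sides at ωB97M-V/def2-TZVP//B3LYP-D3(BJ)/def2-SVP in the gas phase that comes to -35.2 kcal/mol. Splitting the climb into fragments at the geometry level, the 14.6 kcal/mol of electronic energy to distort partner A, the 10.7 kcal/mol of electronic energy to distort partner B and the electronic interaction energy of -19.3 kcal/mol between them add up to the barrier of 6.0 kcal/mol in electronic energy above the separated molecules at B3LYP-D3(BJ)/def2-SVP in the gas phase. A continuum of acetonitrile was tried too: going from the gas phase to a conductor-like polarizable continuum model of acetonitrile at B3LYP-D3(BJ)/def2-SVP, in electronic energy, moves the barrier, counted from the separated molecules, by 0.6 kcal/mol, which counts as about the same. The number I want to remember for the climb is a barrier in electronic energy above the separated molecules at ωB97M-V/def2-TZVP//B3LYP-D3(BJ)/def2-SVP in the gas phase that comes to 9.9 kcal/mol. The blind forecast of 12.5 kcal/mol for the barrier in electronic energy above the separated molecules at ωB97M-V/def2-TZVP//B3LYP-D3(BJ)/def2-SVP in the gas phase lies 2.6 kcal/mol over the calculated value.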